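On seeing the two structures, the forecaster thought of a dipolar addition that closes a five-membered ring in a single event. What is there to read before any number? Partner A is `CC(=O)[CH:2]=[N+:8]=[N-:9]`, which bears C2, N8 and N9, and partner B is `C/[CH:4]=[CH:3]/C=O`, which bears C3 and C4. In the drawn reaction `CC(=O)[CH:2]=[N+:8]=[N-:9].C/[CH:4]=[CH:3]/C=O>>CC(=O)[C@@H:2]1[N:8]=[N:9][C@@H:4](C)[C@@H:3]1C=O` the bond C2-C3 forms and the bond N9-C4 forms. C2 bears an acetyl group, C3 bears the aldehyde group, and C4 bears a methyl group.

How did the reasoning go from there? The forecaster reasoned that the acetyl group on C2 would make the dipole a poorer nucleophile than one that lacks it. It reasoned that the aldehyde group would make C4 the electrophilic end of the alkene. The required pairing of C2 with C3 should then work against the polarity of the two molecules, and the forecaster expected weaker electronic help at the saddle point. The forecaster concluded that the barrier would stand above that of a plainer pair of this kind. On geometry, the forecaster judged C2 to be the softer and more nucleophilic terminus. The carbon-carbon contact was therefore expected to be the shorter of the two, and the carbon-nitrogen contact was expected to be the longer. With both bonds partly made and the alkene little deformed, the forecaster pictured a central transition state.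

What has to be known first is whether there is one saddle point to speak of at all. In the calculation, the path runs in one stage, and the reacting atoms form a ring of five at the saddle point.

Which distance separates the two carbon atoms there? The optimised structure has C2-C3 measuring 2.29 Å at the transition state. The forecast of 2.25 Å for C2-C3 was 0.04 Å too short, which counts as a hit. For scale, the finished ring shows C2-C3 measuring 1.57 Å at the product end of the path.

And the contact at the nitrogen end? The same geometry carries N9-C4 measuring 2.02 Å at the transition state. On that length, the forecast of 2.48 Å for N9-C4 was 0.46 Å too long. At the other end of the path stands N9-C4 measuring 1.48 Å at the product end of the path.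

A length alone says nothing of how much bond there is, and a convention is needed before asking: by bond order is meant the Wiberg bond order in the IAO basis, by charge the IAO charge, at B3LYP-D3(BJ)/def2-SVP. On that footing the saddle point shows a C2-C3 bond order of 0.33 at the transition state and an N9-C4 bond order of 0.43. Set against the finished bonds, C2-C3 has made 35% of its change in bond order, and N9-C4 has made 44% of its change in bond order. The bonds that give way can be asked about too: C2-N8 and C3-C4 drop from double to single in the drawing, and at the saddle point the analysis assigns a C3-C4 bond order of 1.40 and an N8-N9 bond order of 2.21, though N8-N9 is drawn double on both sides. How does all this place the saddle point along the path? On average the two forming bonds stand at 39% of their change in bond order. The blind forecast that the transition state would be central does not hold: the transition state is early.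

How much charge passes between the two molecules? Computed at the saddle point, partner A has given up 0.06 e of charge at the transition state.

What remains is the height, and a height needs a convention of its own. Here energies are given in electronic energy at ωB97M-V/def2-TZVP//B3LYP-D3(BJ)/def2-SVP in the gas phase, unless something else is named, and a barrier is counted from the separated molecules. What does it cost to bring each molecule into shape? At the geometry level, the 25.5 kcal/mol of electronic energy to distort partner A, the 11.1 kcal/mol of electronic energy to distort partner B and the electronic interaction energy of -22.6 kcal/mol between them add up to the barrier of 14.0 kcal/mol in electronic energy above the separated molecules at B3LYP-D3(BJ)/def2-SVP in the gas phase. Where does the path end in energy? The ring closure comes with a reaction energy in electronic energy between the separate, relaxed molecules of the two sides at ωB97M-V/def2-TZVP//B3LYP-D3(BJ)/def2-SVP in the gas phase that comes to -27.9 kcal/mol. Finally the climb itself: the calculation finds a barrier in electronic energy above the separated molecules at ωB97M-V/def2-TZVP//B3LYP-D3(BJ)/def2-SVP in the gas phase that comes to 18.4 kcal/mol. The blind forecast of 19.0 kcal/mol for the barrier in electronic energy above the separated molecules at ωB97M-V/def2-TZVP//B3LYP-D3(BJ)/def2-SVP in the gas phase was 0.6 kcal/mol too high, which counts as a hit.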